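Which groups sit on the reacting atoms? The structures as drawn give them: `FC(F)(F)c1cccc([CH2:7][OH:4])c1.C/[CH:9]=[N:3]/C>>FC(F)(F)c1cccc([CH:7]=[O:4])c1.C[CH2:9][NH:3]C`.

As drawn, from left to right, this step is an uncatalysed transfer of two hydrogens from an alcohol to an imine.

What is the alcohol? It is `[OH:4][CH2:7]c1cccc(C(F)(F)F)c1`, a benzene ring with a trifluoromethyl group and a hydroxymethyl group, and one ring carbon lies between the two ring carbons that bear them. The carbon of the hydroxymethyl group is C7. It bears the ring, O4, H7 and another hydrogen. O4 bears H4. No atom of the trifluoromethyl group has a label, and no bond of that group or of the ring stands among those that change.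

What is the imine? It is `C/[CH:9]=[N:3]/C`. C9 and N3 are joined by a double bond. C9 bears a methyl group and one hydrogen, and N3 bears a methyl group and no hydrogen.

Which hydrogens change their bonds? H7-C7 breaks and H7-C9 forms: a hydrogen on the alcohol's carbon ends on the imine carbon. O4-H4 breaks and H4-N3 forms: the hydroxyl hydrogen ends on the imine nitrogen. Two bonds form and two break, and all four are bonds to hydrogen.

What becomes of the bonds between the heavier atoms? C7-O4 rises to a double bond, and C9-N3 drops to a single bond. C7 stays joined to O4, and C9 stays joined to N3. No bond forms between a carbon, nitrogen or oxygen of one molecule and such an atom of the other.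

What is new on the right? The products are `[O:4]=[CH:7]c1cccc(C(F)(F)F)c1`, an aldehyde with its formyl group at C7, and `C[CH2:9][NH:3]C`, a secondary amine with an ethyl group and a methyl group on N3.

Counted from the separated molecules; in this class two molecules meet at the saddle point; all at B3LYP-D3(BJ)/def2-SVP in the gas phase, the geometries and harmonic frequencies too.

Zero-point energy is what a molecule's vibrations keep at absolute zero; a barrier takes in its change from starting point to saddle point.

In electronic energy 15.9 kcal/mol, with zero-point energy 14.2 kcal/mol: this reaction's correction comes to -1.7 kcal/mol.

76 reactions of the class are counted: their median correction is -1.3 kcal/mol, and four of five run from -2.0 kcal/mol to -0.7 kcal/mol.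

Taking 1.3 kcal/mol off the electronic barrier of each of these reactions gave the one with zero-point energy to within 0.7 kcal/mol in at least four cases in five: the margin to keep.

For this reaction the median correction gives 14.6 kcal/mol, the computed barrier 14.2 kcal/mol: a gap of 0.4 kcal/mol, inside the margin. This step's electronic barrier is better taken from ωB97M-V/def2-TZVP, which on the same geometries gives 26.3 kcal/mol.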